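`Br[C:2]#[N+:3][O-:9].CC/[CH:4]=[CH:5]/[N+](=O)[O-]>>CC[C@@H:4]1[O:9][N:3]=[C:2](Br)[C@H:5]1[N+](=O)[O-]`

`Br[C:2]#[N+:3][O-:9].CO/[CH:4]=[CH:5]/[N+](=O)[O-]>>CO[C@@H:4]1[O:9][N:3]=[C:2](Br)[C@H:5]1[N+](=O)[O-]`

The pair shown is made of two reactions of a single class: from left to right as drawn, a 1,3-dipolar cycloaddition of a nitrile oxide to an alkene each time.

The ethyl member has an ethyl group on C4 where the methoxy member has a methoxy group. The left-hand side of each reaction holds two molecules. One, shared by both members, is the nitrile oxide, with bromine on C2, a triple bond C2-N3, and O9 on N3. The other is an alkene with the double bond C5-C4, a nitro group on C5 and the varied group on C4. The right-hand side of each reaction holds one molecule, built on a ring of five atoms: O9, N3, C2, C5 and C4. In both members two bonds are new on the right-hand side, C2-C5 and O9-C4, and no bond drawn on the left-hand side is gone. C5-C4 drops to a single bond, and C2-N3 is a double bond in the ring. On each side the varied group sits directly on C4, an atom whose bonds change, and next to C5. In the ethyl member a carbon of that group is attached to C4. In the methoxy member its oxygen is attached there, so that on the right-hand side C4 carries both O9 and the methoxy oxygen.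

Right-hand side less left-hand side, taken between the separate, relaxed molecules of the two sides: that is either member's reaction energy; lower means further towards the negative; at 1.0 kcal/mol or less apart, two reaction energies are too close to call; the reaction energies compared are electronic ones, for the gas phase; the four numbers rest on the structures optimised at B3LYP-D3(BJ)/def2-SVP.

The ethyl member's reaction energy at B3LYP-D3(BJ)/def2-SVP amounts to -47.5 kcal/mol, the methoxy member's to -45.5 kcal/mol, so that the ethyl member lies 2.0 kcal/mol lower.

The reaction energies at B3LYP-D3(BJ)/def2-TZVP are -43.5 kcal/mol (the ethyl member) and -41.8 kcal/mol (the methoxy member); the ethyl member's reaction energy is the lower of the two, by 1.7 kcal/mol.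

The methoxy member's reaction energy less the ethyl member's equals the energy of an exchange on paper, in which the methoxy member's reaction runs forwards and the ethyl member's backwards.

The ethyl member's reaction energy shifts by +4.0 kcal/mol between B3LYP-D3(BJ)/def2-SVP and B3LYP-D3(BJ)/def2-TZVP; the methoxy member's shifts by +3.7 kcal/mol; the difference between the two changes by 0.3 kcal/mol, from +2.0 kcal/mol to +1.7 kcal/mol.

From 961 reactions of this class 865 pairs were formed and counted: one reaction energy shifts by 4.4 kcal/mol and a pair's difference by 0.5 kcal/mol (median sizes); in eight pairs out of ten the difference changes by 0.9 kcal/mol at most; a lower member is named at B3LYP-D3(BJ)/def2-SVP in 624 pairs; at B3LYP-D3(BJ)/def2-TZVP that member stays lower in 541, gives way in none, and the call is too close in 83; that count includes this pair.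

If the pair is a new one of this class, take the difference as it stands at B3LYP-D3(BJ)/def2-SVP and use that value at B3LYP-D3(BJ)/def2-TZVP: eight pairs out of ten stay within 0.9 kcal/mol; the lower member stays the lower in 541 of 624 pairs that can be ranked; the 0.5 kcal/mol of a difference compares with 4.4 kcal/mol for a reaction energy on its own: at least double; the 0.9 kcal/mol reflects how the differences scatter, not how accurate either level is.

The rule, applied to this pair, misses by 0.3 kcal/mol, within the 0.9 kcal/mol allowed; the ranking is the same both times: the ethyl member lies lower at B3LYP-D3(BJ)/def2-SVP and at B3LYP-D3(BJ)/def2-TZVP.

How often such an estimate holds was counted on some computed cases of the class; for further cases it may hold less often.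

On the same geometries the more reliable ωB97M-V/def2-TZVP gives reaction energies of -54.2 kcal/mol for the ethyl member and -53.7 kcal/mol for the methoxy member. By those values the two reaction energies are too close to rank.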